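`C=[N:4][C:8](=C)C.O[C:2]#[N:5]`

In the first reactant, N4 carries a methylene group through a double bond and is joined by a single bond to C8. C8 in turn bears a methyl group and a terminal methylene group. In the second reactant, C2 carries a hydroxyl group and is triply bonded to N5. The reaction as drawn is `C=[N:4][C:8](=C)C.O[C:2]#[N:5]>>C=[N:4]/[C:2](O)=[N:5]\[C:8](=C)C`. C8 changes partners, from N4 on the reactant side to N5 on the product side, and N4 exchanges C8 for C2. So N4-C2 forms, C8-N5 forms, C8-N4 breaks, and C2-N5 drops to a double bond. The hydroxyl group stays on C2, and C8 keeps its methyl and methylene groups. Neither reactant as drawn holds a ring, and the product holds none either. At the transition state the reacting atoms N4, C2, N5 and C8 form a ring of four atoms.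

From these structures one would expect N4 to attack C2 by its lone pair as the opening event. The forecaster reasoned that the hydroxyl group would make C2 carbonyl-like and open to that attack. That attack should push negative charge onto N5 and turn it into a strong nucleophile. The forecaster pictured N5 adding to C8 while C8-N4 was still largely intact; it reasoned that C8-N4 would let go only then. C8 would be transiently four-coordinate within the ring. Between the two bonds at C8, C8-N5 would change before C8-N4. The path should then run in two stages, a first dominated by N4-C2 and a second in which the shift of C8 completes beyond the transition state. The transition state would sit roughly midway along the path. The forecaster thought that the four-centre array and its charge separation would cost energy, and that a partly broken triple bond would add to the cost.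

Turning to the numbers, what follows is electronic energy at B3LYP-D3(BJ)/def2-SVP in the gas phase wherever nothing else is named, with each barrier counted from the complex of the two partners. Bond orders are Wiberg bond orders in the IAO basis. The path can now be followed from the reactant end. Three pairs of atoms are the ones to watch: N4 and C2, C8 and N5, C8 and N4. 1% into the stretch of the path in which the bonds change, the electronic energy at B3LYP-D3(BJ)/def2-SVP in the gas phase stands at 32.4 kcal/mol above the complex of the two partners; N4-C2 is 2.10 Å long (bond order 0.15), C8-N5 is 2.70 Å long (0.00), C8-N4 is 1.42 Å long (1.02).

The next place to look is the top of the climb. Where on the path does the transition state lie? The transition state comes at 62% of the stretch of the path in which the bonds change. The same three pairs of atoms describe the ring at that saddle point. 62% into the stretch of the path in which the bonds change, the electronic energy at B3LYP-D3(BJ)/def2-SVP in the gas phase stands at 74.7 kcal/mol above the complex of the two partners; N4-C2 is 1.44 Å long (bond order 0.94), C8-N5 is 1.96 Å long (0.45), C8-N4 is 1.76 Å long (0.58). The point at 62% of that stretch is not the path's end: its energy stands 81.8 kcal/mol above the minimum at the product end of the path. The whole step carries a -7.1 kcal/mol reaction energy in electronic energy between the minima at the two ends of the path at B3LYP-D3(BJ)/def2-SVP in the gas phase.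

How high is the climb to the saddle point? This saddle point defines a barrier in electronic energy above the complex of the two partners at B3LYP-D3(BJ)/def2-SVP in the gas phase that comes to 74.7 kcal/mol. Beside it stands a barrier in electronic energy above the complex of the two partners at ωB97M-V/def2-TZVP//B3LYP-D3(BJ)/def2-SVP in the gas phase that comes to 76.2 kcal/mol. On the height of the climb, the blind forecast of 38.0 kcal/mol for the barrier in electronic energy above the complex of the two partners at B3LYP-D3(BJ)/def2-SVP in the gas phase was 36.7 kcal/mol too low. The blind forecast that the transition state would be central holds: judged by how far the bond changes have come, the transition state is central.

Do the bonds change together or one after the other? A useful measure is the place on the path where each changing bond stands midway through its change. N4-C2 reaches half of its change at 22% of the stretch of the path in which the bonds change. C8-N5 reaches half of its change at 67% of that stretch, and C8-N4 reaches half of its change at 65% of that stretch. Along the path C8-N5 lags behind N4-C2, and along the path C8-N4 lags behind N4-C2. The blind forecast that the path would run in two stages does not hold: along the path the bonds change in one stage.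

How do the bonds compare at the saddle point itself? At the transition state, C8-N5 is less advanced than N4-C2, and at the transition state, C8-N4 is less advanced than N4-C2. At the transition state, C8-N4 and C8-N5 are about equally far along. Concerning the two bonds at C8, the blind forecast that C8-N5 would change before C8-N4 along the path stays open: the calculation does not settle it.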